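Four bonds change in `C[C@@H:4]([CH:7]=O)[CH2:6][O:5]N>>C[CH:4]=[CH2:6].N[O:5][CH:7]=O`: C7-O5, C4-C7, C6-O5 and C4-C6. In this step a carbon-oxygen bond forms, a carbon-carbon bond breaks, a carbon-oxygen bond breaks and a carbon-carbon single bond becomes a double bond; the steps of its class, steps that start from one molecule, taken from two public data sets and computed anew, all share this pattern of bonds between the same elements. The sorting looks at the changing bonds and at which of them share an atom, at nothing beyond in the molecule; the members hold up to 10 non-hydrogen atoms.

The reactant is an open-chain aldehyde with an aminooxy group at its other end. C4 is its stereocentre and carries four different groups: a methyl group, a hydrogen, the aldehyde carbon C7 and the methylene carbon C6. C7 bears the carbonyl oxygen and its own hydrogen. C6 bears two hydrogens and O5, and O5 is joined to the nitrogen of an amino group. The one molecule comes apart into two. C4-C7 breaks, and this separates the formyl group from the chain. C6-O5 breaks, and this separates the aminooxy group from the chain. C7-O5 forms, and the formyl group ends up on the oxygen. At the saddle point the reacting atoms C4, C6, O5 and C7 form a ring of four atoms. The products are propene, `[CH2:6]=[CH:4]C`, and the formyl derivative of hydroxylamine, `N[O:5][CH:7]=O`. C4-C6 rises to a double bond, with C4 bearing the methyl group and one hydrogen and C6 a terminal methylene. In the other product, O5 links the formyl carbon C7 to the amino group.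

Both barriers are electronic energies in the gas phase, counted from the minimum at the reactant end of the path, on geometries from B3LYP-D3(BJ)/def2-SVP. At M06-2X/def2-TZVP this step's barrier is 64.8 kcal/mol, at ωB97M-V/def2-TZVP 63.0 kcal/mol: a move by -1.8 kcal/mol. In its class, 343 steps computed alike, the same change comes to -2.2 kcal/mol in the median and to between -3.1 kcal/mol and -0.5 kcal/mol in eight of ten: this step lies inside that span. What carries over to a next step computed alike is the barrier at M06-2X/def2-TZVP plus the class's median, with an allowance of 1.7 kcal/mol, as an estimate of the barrier at ωB97M-V/def2-TZVP: it held in eight of ten or more of these steps. With nothing added this step's barriers at M06-2X/def2-TZVP and at ωB97M-V/def2-TZVP lie 1.8 kcal/mol apart; the sum with the median, 62.6 kcal/mol, is 0.4 kcal/mol off, within the allowance. This step is one of the 343 steps counted.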